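`C[C:4]#[N+:5][S-:2].C[C:9](C)=[CH:7]C1CC1`

What does one methyl group on C4, in place of a hydrogen, do to the step in which a three-atom chain adds across a carbon-carbon double bond?

The single change is the group on C4: the methyl member carries a methyl group there, the hydrogen member a hydrogen, and the rest of the two reactions is the same. The methyl member is drawn as `C[C:4]#[N+:5][S-:2].C[C:9](C)=[CH:7]C1CC1>>C[C:4]1=[N:5][S:2][C@@H:7](C2CC2)[C:9]1(C)C`, the hydrogen member as `[CH:4]#[N+:5][S-:2].C[C:9](C)=[CH:7]C1CC1>>C[C:9]1(C)[CH:4]=[N:5][S:2][C@H:7]1C1CC1`. The chain runs C4, N5, S2, with a triple bond between C4 and N5 and formal charges on N5 and S2. The partner in both members is `C[C:9](C)=[CH:7]C1CC1`: its double bond joins C9, which bears two methyl groups, to C7, which bears a hydrogen and a cyclopropyl ring.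

Two bonds form: C4-C9 at one end of the chain and S2-C7 at the other. C9-C7 drops to a single bond, and C4-N5 is drawn as a double bond in the product. The varied group sits directly on an atom that gains a bond.

How high is the barrier in each member? How far has each new bond come at the transition state, how evenly do the two form, and where does the step end?

The level is ωB97M-V/def2-TZVP//B3LYP-D3(BJ)/def2-SVP in the gas phase and the energies are given in electronic energy, unless something else is named; a barrier is counted from the separated molecules. For the change on C4, from the hydrogen member to the methyl member the barrier in electronic energy above the separated molecules at ωB97M-V/def2-TZVP//B3LYP-D3(BJ)/def2-SVP in the gas phase goes up by 2.0 kcal/mol, from 11.9 kcal/mol to 13.9 kcal/mol.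

Now the transition state of each member. Bond orders are Wiberg bond orders in the IAO basis, at B3LYP-D3(BJ)/def2-SVP. The bond to look at is C4-C9, which ends on the changed atom; then comes S2-C7, at the other end of the chain. How much of its change in bond order has each made in the two members? In the calculation, the two members are about the same in the mean share of their change in bond order that the two forming bonds have made, the share of its change in bond order that C4-C9 has made and the share of its change in bond order that S2-C7 has made, all at the transition state. As for the position on the path, the transition state is early in both members.

The evenness of the two new bonds has its own measure: the synchronicity at the transition state of the methyl member, 0.93, is larger than that at the transition state of the hydrogen member, 0.82.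

Where does the step end? Both products hold C4 double-bonded to N5 and S2 bound to C7 in a new ring. For this end of the step, the computed comparison is that the reaction energy in electronic energy between the separate, relaxed molecules of the two sides at ωB97M-V/def2-TZVP//B3LYP-D3(BJ)/def2-SVP in the gas phase for the hydrogen member, -52.1 kcal/mol, is lower than that for the methyl member, -49.4 kcal/mol.

Finally, the two barriers stand side by side on a second footing: the barrier in electronic energy above the separated molecules at B3LYP-D3(BJ)/def2-SVP in the gas phase for the hydrogen member, 6.5 kcal/mol, is lower than that for the methyl member, 8.8 kcal/mol.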